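Student: In what sequence do the bonds change when this three-membered ring opens and the hydrazinyl group moves over, and how high is the barrier?

Tutor: Start with what is drawn. The reactant is `[H]/N=C\[C:7]1([NH:8]N)[NH:4][CH:9]1N`. C7, N4 and C9 make up a ring of three atoms. C7 carries two further groups: the hydrazinyl group, attached through N8, and the imine side chain. C9 carries an amino group and a hydrogen. N4 is the ring nitrogen and bears a hydrogen.

Now the product, `[H]/N=C\[C:7](=[N:4]\[H])[CH:9](N)[NH:8]N`. The ring is gone. C9-N4 breaks, N8-C7 breaks, and C9-N8 forms, so the hydrazinyl group ends up on the neighbouring carbon. C7-N4 rises to a double bond, which leaves N4 as an imine nitrogen. The four reacting atoms C7, N8, C9 and N4 form a ring of four atoms at the transition state.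

What would one expect from these drawings alone? The forecaster reasoned that C9-N4 should be the weak point of the molecule. It reasoned that a stretching C9-N4 would leave C9 short of electrons, and that the amino nitrogen next to it could share that burden. N4 was expected to push its growing lone-pair density toward C7. The forecaster thought that C9 would then draw N8 across, and that N8-C7 could let go only as C7 made up for it through N4. The forecaster concluded that C9-N4 would change before C9-N8, and that the path would run in two stages under one transition state. The transition state was expected to be central. For the barrier, the forecaster argued that cutting a sigma bond and then shifting a group should be costly with nothing to assist, and it thought that the nitrogen substituents would ease the cost somewhat.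

Now let us walk along the computed path. Two conventions come before anything else. On energies: unless something else is named, an energy here is an electronic energy at B3LYP-D3(BJ)/def2-SVP in the gas phase, and a barrier is counted from the minimum at the reactant end of the path. On bonding: by bond order is meant the Wiberg bond order in the IAO basis, by charge the IAO charge.

Look at the ring bond and at the position of N8 at a point near the start of the stretch. 25% into the stretch of the path in which the bonds change, the electronic energy at B3LYP-D3(BJ)/def2-SVP in the gas phase stands at 32.0 kcal/mol above the minimum at the reactant end of the path; C9-N8 is 2.40 Å long (bond order 0.05), C9-N4 is 2.09 Å long (0.55), N8-C7 is 1.47 Å long (0.93).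

Next, where is the top? The transition state comes at 59% of the stretch of the path in which the bonds change. Its height in the calculation is a 48.3 kcal/mol barrier in electronic energy above the minimum at the reactant end of the path at B3LYP-D3(BJ)/def2-SVP in the gas phase. A second energy evaluation on the same geometries yields a 51.6 kcal/mol barrier in electronic energy above the minimum at the reactant end of the path at ωB97M-V/def2-TZVP//B3LYP-D3(BJ)/def2-SVP in the gas phase. Concerning that height, the blind forecast of 32.0 kcal/mol for the barrier in electronic energy above the minimum at the reactant end of the path at B3LYP-D3(BJ)/def2-SVP in the gas phase was 16.3 kcal/mol too low. As for the place of the saddle point, the blind forecast that the transition state would be central holds: judged by how far the bond changes have come, the transition state is central.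

Your question about sequence can be answered bond by bond. C9-N4 is half changed at 32% of the stretch of the path in which the bonds change, while C9-N8 is half changed at 71% of that stretch. The blind forecast that C9-N4 would change before C9-N8 along the path holds: along the path C9-N8 lags behind C9-N4. The bond that releases the hydrazinyl group has its own mark: N8-C7 is half changed at 66% of the stretch of the path in which the bonds change. Then the shape of the whole path: the blind forecast that the path would run in two stages does not hold: the path has a single stage.

Finally, look at the product end, where N8 has arrived on C9 and the old attachments can be inspected once again. 100% into the stretch of the path in which the bonds change, the electronic energy at B3LYP-D3(BJ)/def2-SVP in the gas phase stands at 6.2 kcal/mol above the minimum at the reactant end of the path; C9-N8 is 1.56 Å long (bond order 0.86), C9-N4 is 2.48 Å long (0.04), N8-C7 is 2.28 Å long (0.07).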